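The diene `C/[CH:5]=[CH:3]/[CH:9]=[CH:8]/c1ccccc1` carries a methyl group on C5 and a phenyl group on C8, the two ends of the chain C5, C3, C9, C8. The alkyne `N#C[C:1]#[CH:2]` carries a cyano group on C1, and C2 bears hydrogen. Two bonds form between the ends of the diene and the two alkyne carbons, and a ring of six carbons closes. The alkyne can meet the diene in two orientations. Path 1, `C/[CH:5]=[CH:3]/[CH:9]=[CH:8]/c1ccccc1.N#C[C:1]#[CH:2]>>C[C@@H:5]1[CH:3]=[CH:9][C@H:8](c2ccccc2)[C:1](C#N)=[CH:2]1`, joins C5 to C2 and C8 to C1, and it places the cyano group on the ring carbon next to the phenyl-bearing C8. Path 2, `C/[CH:5]=[CH:3]/[CH:9]=[CH:8]/c1ccccc1.N#C[C:1]#[CH:2]>>C[C@@H:5]1[CH:3]=[CH:9][C@H:8](c2ccccc2)[CH:2]=[C:1]1C#N`, joins C5 to C1 and C8 to C2, and it places the cyano group on the ring carbon next to the methyl-bearing C5. On both paths C3-C9 rises to a double bond, C5-C3 and C9-C8 drop to a single bond, and the triple bond of the alkyne becomes a double bond.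

The forecaster reasoned that the cyano group would polarize the alkyne and make C2 its electrophilic end with the largest low-lying orbital coefficient. The forecaster reasoned that methyl and phenyl would pull in opposite directions on the diene. The forecaster judged that phenyl would be the stronger donor and would place the largest occupied-orbital coefficient on C5. The forecaster expected that path 1 would pair large coefficient with large coefficient. The forecaster argued that positive charge at C8 would spread into the phenyl ring and that negative charge on the alkyne fragment would spread onto the cyano group. Path 2 was thought to be a mismatched pairing that could use the phenyl group less well. The forecaster judged that this electronic matching would weigh more than the placing of the phenyl and cyano groups on adjacent carbons in path 1. The forecaster expected that path 1 would have the lower barrier and guessed a definite size for the gap.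

Unless the sentence names something else, read every energy as electronic energy at ωB97M-V/def2-TZVP on geometries from B3LYP-D3(BJ)/def2-SVP in the gas phase and every barrier as measured from the separated molecules. On the two barriers, the blind forecast that path 1 would have the lower barrier does not hold: the barrier in electronic energy above the separated molecules at ωB97M-V/def2-TZVP//B3LYP-D3(BJ)/def2-SVP in the gas phase on path 2, 17.2 kcal/mol, is lower than that on path 1, 18.7 kcal/mol. The blind forecast of 1.5 kcal/mol for the gap by which path 1 would lie below the other, both barriers taken in electronic energy above the separated molecules at ωB97M-V/def2-TZVP//B3LYP-D3(BJ)/def2-SVP in the gas phase, came out 3.0 kcal/mol too large. In the calculation, the barrier in electronic energy above the separated molecules at ωB97M-V/def2-TZVP//B3LYP-D3(BJ)/def2-SVP in the gas phase of path 2 lies 1.5 kcal/mol below that of path 1, and path 2 is favoured over path 1, of the paths computed. The levels tried differ in the path they name. The barrier in electronic energy above the separated molecules at B3LYP-D3(BJ)/def2-SVP in the gas phase on path 1, 11.1 kcal/mol, and that on path 2, 11.7 kcal/mol, are about the same.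

How far have the new bonds come at each saddle point? Bond orders are Wiberg bond orders in the IAO basis, at B3LYP-D3(BJ)/def2-SVP. The optimised geometry of the first orientation has 2.05 Å for C5-C2 and 2.70 Å for C8-C1 at the transition state of path 1. In that structure, C5-C2 has covered 41% of the way to its product bond order, and C8-C1 has covered 15% of the way to its product bond order. C5-C2 is further along than C8-C1 at the transition state of path 1. The second orientation is the next structure to read, and its optimised geometry has 2.52 Å for C5-C1 and 2.07 Å for C8-C2 at the transition state of path 2. In that structure, C8-C2 has covered 40% of the way to its product bond order, and C5-C1 has covered 21% of the way to its product bond order. At the transition state of path 2, C8-C2 is further along than C5-C1. As for the position of the saddle points along the paths, the transition state is early in both paths. The two ring products remain to be compared. For these products, the reaction energy in electronic energy between the separate, relaxed molecules of the two sides at ωB97M-V/def2-TZVP//B3LYP-D3(BJ)/def2-SVP in the gas phase on path 1, -63.2 kcal/mol, and that on path 2, -63.6 kcal/mol, are about the same.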